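`C/[N+:8]([CH2-:1])=[CH:3]/C#N.C[Si](C)(C)[C:2]#[CH:9]>>C[Si](C)(C)[C:2]1=[CH:9][C@@H:3](C#N)[N:8](C)[CH2:1]1`

`C/[N+:8]([CH2-:1])=[CH:3]/C#N.C[C:2]#[CH:9]>>C[N:8]1[CH2:1][C:2](C)=[CH:9][C@@H:3]1C#N`

The pair shown is made of two reactions of a single class: from left to right as drawn, a 1,3-dipolar cycloaddition of an azomethine ylide to an alkyne each time.

The one change between the two reactions is the group on C2: a trimethylsilyl group in the trimethylsilyl member, a methyl group in the methyl member. On the left-hand side of each stand two molecules. One is the azomethine ylide, identical in the two members: N8 carries a methyl group and a positive charge, C1 is a methylene end with a negative charge, and N8 is double-bonded to C3, which holds a cyano group. The other is a terminal alkyne, with a triple bond between C2 and C9 and a hydrogen on C9. On the right-hand side stands one molecule, a five-membered ring of N8, C1, C2, C9 and C3, with no formal charges. It has two bonds that the left-hand side lacks: C3-C9 and C1-C2. C2 and C9 are joined there by a double bond in place of the triple bond, and the nitrogen-carbon double bond of the ylide is a single bond. No atoms bonded on the left-hand side are parted. The changed group sits directly on C2, one of the atoms whose bonds change: on an alkyne carbon at the left, on a double-bonded ring carbon at the right.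

The four reaction energies are electronic energies, computed at B3LYP-D3(BJ)/def2-SVP; lower means more negative or less positive, and a lower member is named only where the two differ by more than 1.0 kcal/mol; the same structures, those optimised in the gas phase, are used in both media; either member's reaction energy is a difference between the separate, relaxed molecules of the two sides: right-hand side less left-hand side.

For the reaction energy in the gas phase the calculation returns -66.8 kcal/mol for the trimethylsilyl member and -72.2 kcal/mol for the methyl member: the methyl member is lower in reaction energy by 5.4 kcal/mol.

Taken in a conductor-like polarizable continuum model of acetonitrile, the reaction energy is -60.5 kcal/mol in the trimethylsilyl member's case and -65.8 kcal/mol in the methyl member's; the difference comes to 5.3 kcal/mol, and the lower value belongs to the methyl member.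

Subtracting the trimethylsilyl member's reaction energy from the methyl member's gives the energy of a formal exchange: the methyl member's reaction forwards, the trimethylsilyl member's backwards.

The shifts from the gas phase to the conductor-like model of acetonitrile are +6.3 kcal/mol (the trimethylsilyl member) and +6.4 kcal/mol (the methyl member): the difference goes from -5.4 kcal/mol to -5.3 kcal/mol, a change of 0.1 kcal/mol.

The count for this class covers 545 pairs built from 374 reactions: a reaction energy shifts by 4.2 kcal/mol in the median, a difference by 0.8 kcal/mol (sizes only); eight in ten differences change by 1.5 kcal/mol at most; 468 pairs can be ranked in the gas phase, and in the conductor-like model of acetonitrile the ranking is unchanged in 444, reversed in none and lost, as too close, in 24; that count includes this pair.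

In the case of one more pair from this class, no correction is applied: the difference in the gas phase is taken over in the conductor-like model of acetonitrile, and eight times out of ten that misses by 1.5 kcal/mol or less; the ranking is kept in 444 of 468 ranked pairs; the 0.8 kcal/mol of a difference compares with 4.2 kcal/mol for a reaction energy on its own: at least double; whether the continuum model is right in itself, these counts do not say.

This pair: a change of 0.1 kcal/mol in the difference, within the 1.5 kcal/mol that covers eight pairs in ten; and the methyl member keeps the lower reaction energy from the gas phase to the conductor-like model of acetonitrile.

How often such an estimate holds was counted on some computed cases of the class; for further cases it may hold less often.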